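`[CH:2]#[N+:1][CH2-:8].CC(C)(C)[C:7]#[CH:4]>>CC(C)(C)[C:7]1=[CH:4][CH:2]=[N:1][CH2:8]1`

`[CH:2]#[N+:1][CH2-:8].FC(F)(F)c1ccc([C:7]#[CH:4])cc1>>FC(F)(F)c1ccc([C:7]2=[CH:4][CH:2]=[N:1][CH2:8]2)cc1`

The pair shown is made of two reactions of a single class: each time, from left to right as drawn, a 1,3-dipolar cycloaddition of a nitrile ylide to an alkyne.

In the tert-butyl member and the 4-(trifluoromethyl)phenyl member alike, the left-hand side holds the same nitrile ylide and a terminal alkyne, and the right-hand side holds one product. In the ylide, C2 carries a hydrogen and a triple bond to N1, N1 carries the positive charge, and C8 is a methylene end with the negative charge, single-bonded to N1. In the alkyne, C4 carries the hydrogen and C7 carries the group. The product has a five-membered ring. Its ring atoms, in order, are C7, C4, C2, N1 and C8, and it has no formal charges. Two bonds form in both reactions: C2-C4 and C8-C7. No connection between two atoms is gone; what is gone is one bond from each triple bond. C4-C7, triple on the left-hand side, is double on the right-hand side, and the triple bond at N1 is double there as well. The one group changed is the one on C7: tert-butyl in the tert-butyl member, 4-(trifluoromethyl)phenyl in the 4-(trifluoromethyl)phenyl member. On both sides of each reaction it stands directly on C7, an atom whose bonds change. The tert-butyl group is joined to C7 through its quaternary carbon, the 4-(trifluoromethyl)phenyl group through a benzene ring carbon, with the trifluoromethyl group on the ring position opposite.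

Neither the level nor the medium changes: each number is a reaction energy at B3LYP-D3(BJ)/def2-SVP in the gas phase; lower means more negative or less positive, and a lower member is named only where the two differ by more than 1.0 kcal/mol; one definition serves both members: right-hand side less left-hand side, taken between the separate, relaxed molecules of the two sides; neither kind of energy has structures of its own: structures and harmonic frequencies are those of B3LYP-D3(BJ)/def2-SVP; a molecule's zero-point-corrected energy takes in, beside the electronic energy, the energy that its harmonic vibrations keep at absolute zero.

The tert-butyl member's reaction energy in electronic energy amounts to -92.1 kcal/mol, the 4-(trifluoromethyl)phenyl member's to -93.6 kcal/mol; the difference comes to 1.5 kcal/mol, and the lower value belongs to the 4-(trifluoromethyl)phenyl member.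

Taken in the zero-point-corrected energy, the reaction energy is -85.7 kcal/mol in the tert-butyl member's case and -87.2 kcal/mol in the 4-(trifluoromethyl)phenyl member's, so that the 4-(trifluoromethyl)phenyl member lies 1.5 kcal/mol lower.

The 4-(trifluoromethyl)phenyl member's reaction energy less the tert-butyl member's equals the energy of an exchange on paper, in which the 4-(trifluoromethyl)phenyl member's reaction runs forwards and the tert-butyl member's backwards.

Between electronic energy and the zero-point-corrected energy the shifts in reaction energy are +6.4 kcal/mol for the tert-butyl member, +6.4 kcal/mol for the 4-(trifluoromethyl)phenyl member; the difference is -1.5 kcal/mol both times: unchanged to the tenth.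

Within the class (330 counted pairs from 305 reactions), signs aside, the median is 5.7 kcal/mol for a reaction energy's shift and 0.1 kcal/mol for a difference's change, and 0.5 kcal/mol bounds the change in eight pairs out of ten; 193 pairs can be ranked in electronic energy, and in the zero-point-corrected energy the ranking is unchanged in 187, reversed in none and lost, as too close, in 6; the pairs counted for the class include this pair.

For a pair of the class that was not counted, take the difference as it stands in electronic energy and use that value in the zero-point-corrected energy: eight pairs out of ten stay within 0.5 kcal/mol; in 187 of the 193 ranked pairs the lower member stays the same; one reaction energy alone shifts by 5.7 kcal/mol in the median, at least double the 0.1 kcal/mol of a difference; what is measured is the change of the kind of energy, not the error of the harmonic treatment.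

In this pair the difference is the same to the tenth at both settings, within the rule's 0.5 kcal/mol; and the 4-(trifluoromethyl)phenyl member keeps the lower reaction energy from electronic energy to the zero-point-corrected energy.

How often such an estimate holds was counted on some computed cases of the class; for further cases it may hold less often.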